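`FC(F)[C:10]([CH:4]=[C:8]=[O:1])=[O:3].C[C:9]#[C:2]C`

A difluoromethyl group sits on C10, and C10 also carries the carbonyl oxygen O3. Next to C10 stands C4, which bears one hydrogen, and C4 is joined to the ketene carbon C8, which carries O1. In the second molecule, C2 and C9 are the two carbons of the triple bond, and each bears a methyl group. Here is the reaction as drawn: `FC(F)[C:10]([CH:4]=[C:8]=[O:1])=[O:3].C[C:9]#[C:2]C>>C[c:9]1[o:3][c:10](C(F)F)[cH:4][c:8](=[O:1])[c:2]1C`. The step drawn here, read from left to right, is a [4+2] cycloaddition of an alpha-oxoketene with an alkyne to a 4H-pyran-4-one. The drawn product holds a six-membered ring. Two bonds form, O3-C9 and C8-C2. But which of the two moves first, and can a drawing say so?

The forecaster reasoned that the ketene carbon C8 would be strongly electrophilic. It thought that the difluoromethyl group would make the whole four-atom chain poorer in electrons. It reasoned that the two methyl groups would raise the nucleophilicity of the alkyne a little. From that one would expect C2 to attack C8 first, with O3 closing onto C9 only later. The forecaster expected one transition state and a single stage on the way. It argued that a strongly exothermic ring closure should reach its transition state early. The forecaster judged that a triple bond would be a poorer partner than a double bond, and it reasoned that the fluorinated ketene would compensate strongly. It concluded with a figure for the barrier above the encounter complex.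

That is reasoning, and reasoning needs checking. The level is B3LYP-D3(BJ)/def2-SVP in the gas phase and the energies are given in electronic energy, unless something else is named; a barrier is counted from the complex of the two partners. By bond order is meant the Wiberg bond order in the IAO basis, by charge the IAO charge.

Start with the atoms that must meet. How far apart are C8 and C2, and O3 and C9, near the start of the stretch in which the bonds change? At 24% of the stretch of the path in which the bonds change the electronic energy at B3LYP-D3(BJ)/def2-SVP in the gas phase is 18.2 kcal/mol above the complex of the two partners, with O3-C9 at 2.50 Å (bond order 0.05), C8-C2 at 2.04 Å (0.31). And where on that stretch is the saddle point? The transition state comes at 35% of the stretch of the path in which the bonds change. The blind forecast that the transition state would be early holds: the two forming bonds have made 29% of their change in bond order at the transition state, on average: by that measure (under 40% early, over 60% late) it is early; where it lies on the way, in per cent of the stretch, is another measure.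

Position is one thing; how high does the saddle point stand? The calculation gives a 24.6 kcal/mol barrier in electronic energy above the complex of the two partners at ωB97M-V/def2-TZVP//B3LYP-D3(BJ)/def2-SVP in the gas phase. Beside it stands a 19.6 kcal/mol barrier in electronic energy above the complex of the two partners at B3LYP-D3(BJ)/def2-SVP in the gas phase. The blind forecast of 22.0 kcal/mol for the barrier in electronic energy above the complex of the two partners at B3LYP-D3(BJ)/def2-SVP in the gas phase was 2.4 kcal/mol too high.

Now C8-C2 against O3-C9: do these two bonds change together or one after the other? C8-C2 is half changed at 36% of the stretch of the path in which the bonds change, and O3-C9 is half changed at 69% of that stretch. Turning to the sequence, the blind forecast that C8-C2 would change before O3-C9 along the path holds: along the path C8-C2 changes before O3-C9. Does the path pause anywhere on the way? The forecast that the path would run in one stage holds: the path has a single stage.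

What is left to check is O3-C9 itself. How short has it become, and where does C8-C2 stand, near the close of the stretch? At 97% of the stretch of the path in which the bonds change the electronic energy at B3LYP-D3(BJ)/def2-SVP in the gas phase is 18.7 kcal/mol below the complex of the two partners, with O3-C9 at 1.50 Å (bond order 0.94), C8-C2 at 1.50 Å (1.01). At 97% of that stretch the path is not yet at its end: the energy there lies 34.5 kcal/mol above the minimum at the product end of the path. The calculation finds a -53.2 kcal/mol reaction energy in electronic energy between the minima at the two ends of the path at B3LYP-D3(BJ)/def2-SVP in the gas phase.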